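Faced with `C=[C:4](C)[NH2:2].[H]/N=[C:8](\C)[N:7](C)C>>C=[C:4](C)[N:7](C)C.[H]/N=[C:8](\C)[NH2:2]`, the forecaster pictured an exchange of nitrogen groups between two trigonal carbons. Partner A is `C=[C:4](C)[NH2:2]`, which bears N2 and C4, and partner B is `[H]/N=[C:8](\C)[N:7](C)C`, which bears N7 and C8. As drawn, N7-C4 and C8-N2 form while C4-N2 and N7-C8 break, and the reacting atoms C4, N2, C8 and N7 make up a ring of four atoms.

The forecaster reasoned that an exchange of sigma bonds of this type would be orbitally unfavourable. It argued that with no acid or base to assist, nothing would stabilise the charge separation that might soften the process. It concluded that the barrier would stand above those of ordinary additions. The forecaster expected the substituents to help only slightly. The imine nitrogen was thought to ease both the loss of N7 from C8 and the attack of N2 on C8. The amino group on C4 should have only the alkene nearby, and that alkene should be a poor acceptor. The forecaster reasoned that swapping a dimethylamino group for an amino group between similar carbons would leave the energy nearly unchanged. It concluded that such an exchange should have a central transition state. Both breaking bonds should be stretched to comparable lengths. N7-C8 should be slightly less advanced than C4-N2, with help from the imine nitrogen.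

In the calculation, the path has a single stage. The geometry of the bond that N2 gives up is the place to begin. The optimised path has C4-N2 measuring 1.40 Å at the reactant end of the path and C4-N2 measuring 1.58 Å at the transition state. The forecast of 1.98 Å for C4-N2 is 0.40 Å longer than the calculated value. For the other breaking bond the path has N7-C8 measuring 1.38 Å at the reactant end of the path and N7-C8 measuring 2.12 Å at the transition state. The forecast of 1.92 Å for N7-C8 is 0.20 Å shorter than the calculated value. The two forming bonds show N7-C4 measuring 1.84 Å and C8-N2 measuring 1.50 Å. The path ends with N7-C4 measuring 1.39 Å at the product end of the path and C8-N2 measuring 1.38 Å.

The energy of the step comes next. Barriers are counted from the complex of the two partners; unless something else is named they are given in electronic energy, in the gas phase, at B3LYP-D3(BJ)/def2-SVP. Across the whole step the calculation finds a -0.2 kcal/mol reaction energy in electronic energy between the minima at the two ends of the path at B3LYP-D3(BJ)/def2-SVP in the gas phase. The climb to the transition state comes out as a barrier in electronic energy above the complex of the two partners at B3LYP-D3(BJ)/def2-SVP in the gas phase that comes to 80.9 kcal/mol. The blind forecast of 45.0 kcal/mol for the barrier in electronic energy above the complex of the two partners at B3LYP-D3(BJ)/def2-SVP in the gas phase lies 35.9 kcal/mol under the calculated value. The cost of deforming each molecule can be stated separately: the electronic distortion energy of partner B at B3LYP-D3(BJ)/def2-SVP in the gas phase, 109.1 kcal/mol, is larger than that of partner A, 37.1 kcal/mol. Opposite these costs stands an electronic interaction energy of -74.4 kcal/mol between the two distorted partners at the transition state at B3LYP-D3(BJ)/def2-SVP in the gas phase. The frontier orbitals offer one further comparison: the gap from the HOMO of partner A to the LUMO of partner B, 6.4 eV, is smaller than the gap from the HOMO of partner B to the LUMO of partner A, 6.8 eV.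

What remains is how far each bond has come at the saddle point. The bond orders are of Wiberg's kind, in the IAO basis and the charges are IAO charges. Charge passes between the two molecules: partner A has given up 0.18 e of charge at the transition state, and partner B has taken up 0.18 e of charge at the transition state. On the forming side, N7-C4 stands at 46% of its change in bond order at the transition state, and C8-N2 stands at 75% of its change in bond order. On the breaking side, C4-N2 stands at 31% of its change in bond order, and N7-C8 stands at 78% of its change in bond order. The forecast that N7-C8 would be slightly less advanced than C4-N2 does not hold: N7-C8 is well ahead. On average the four forming and breaking bonds stand at 57% of their change in bond order. The blind forecast that the transition state would be central holds: the transition state is central.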